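Let us start with what is drawn, `[H]/[N:9]=[CH:2]\C[N:6](N)[NH:1][OH:8]`. N1 carries one hydrogen and the hydroxyl oxygen O8, and it is bonded to N6. N6 in turn bears an amino group and a methylene group, and that methylene leads to C2. C2 is the carbon of an imine whose nitrogen, N9, carries a hydrogen of its own. On the product side we have `N[N:6]1C[C@@H:2]([NH2:9])[N@H+:1]1[O-:8]`. There N1, N6, the methylene carbon and C2 make a ring of four atoms, N1 is drawn with a positive charge, O8 with a negative one, and N9 has turned into an amino group.

What has to happen, then? N1-C2 forms and closes the ring. O8-H8 breaks, and N9-H8 forms. The drawn double bond C2-N9 drops to a single bond. The reacting atoms O8, N1, C2, N9 and H8 make a ring of five atoms at the transition state.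

Now the view from the structures alone. The forecaster reasoned that a small ring and a product with separated charges, with nothing around it to help, should put the product above the open imine. From that the forecaster inferred that the transition state would be late. It reasoned that the attack of N1 on C2 would push electron density onto N9, and that N9 would then become basic enough to take H8, so that N1-C2 would change before N9-H8. The forecaster thought that attack alone would leave a species too unstable to exist, so that everything should happen in one stage. The barrier was expected to be high.

Before we walk the path we fix two conventions. On energies, what follows is electronic energy at B3LYP-D3(BJ)/def2-SVP in the gas phase wherever nothing else is named, with each barrier counted from the minimum at the reactant end of the path. On bonding, the bond orders are of Wiberg's kind, in the IAO basis.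

We look at the ring-closing distance and at the position of H8 between O8 and N9. 25% into the stretch of the path in which the bonds change, the electronic energy at B3LYP-D3(BJ)/def2-SVP in the gas phase stands at 10.7 kcal/mol above the minimum at the reactant end of the path; N1-C2 is 2.19 Å long (bond order 0.13), N9-H8 is 1.77 Å long (0.10), O8-H8 is 0.99 Å long (0.77).

Next we want to know where the top of the path sits. In the calculation the transition state lies at 59% of the stretch of the path in which the bonds change. On the position: the blind forecast that the transition state would be late does not hold: judged by how far the bond changes have come, the transition state is central.

How high is that top? The calculation gives a barrier of 24.2 kcal/mol in electronic energy above the minimum at the reactant end of the path at B3LYP-D3(BJ)/def2-SVP in the gas phase. Beside it stands a barrier of 29.2 kcal/mol in electronic energy above the minimum at the reactant end of the path at ωB97M-V/def2-TZVP//B3LYP-D3(BJ)/def2-SVP in the gas phase. On the height: the blind forecast of 40.0 kcal/mol for the barrier in electronic energy above the minimum at the reactant end of the path at B3LYP-D3(BJ)/def2-SVP in the gas phase came out 15.8 kcal/mol too high.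

Past the top we ask again which atom has H8 and how long the ring bond is. 76% into the stretch of the path in which the bonds change, the electronic energy at B3LYP-D3(BJ)/def2-SVP in the gas phase stands at 17.9 kcal/mol above the minimum at the reactant end of the path; N1-C2 is 1.81 Å long (bond order 0.63), N9-H8 is 1.05 Å long (0.77), O8-H8 is 1.66 Å long (0.14).

What remains is the question of how the bond changes are arranged relative to each other. For the ring closure and the loss of the proton from oxygen, along the path N1-C2 and O8-H8 change together. For the ring closure and the arrival of the proton on nitrogen, N1-C2 and N9-H8 are about equally far along at the transition state. On the sequence: the blind forecast that N1-C2 would change before N9-H8 along the path stays open: the calculation does not settle it. On the number of stages: the forecast that the path would run in one stage holds: the path has a single stage.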